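In `[H]/[N:4]=[CH:8]\[CH:1]=[C:6](\C)N>>C[C@@:6]1(N)[C@@H:8]2[NH:4][C@@H:1]21`, C6-C8 and C1-N4 have to be made, and the double bonds C6-C1 and C8-N4 have to be reduced to single bonds. What changes in this step is this: a carbon-carbon bond forms, a carbon-nitrogen bond forms, a carbon-carbon double bond becomes a single bond and a carbon-nitrogen double bond becomes a single bond; the class of this step holds steps that start from one molecule, taken from a public data set and computed anew, that share one pattern of such changes with it. For the class it counts which bonds change and which of them share an atom, nothing else in the molecule; no member has more than 9 non-hydrogen atoms. The reactant is one open-chain molecule of six non-hydrogen atoms, whose backbone runs N4, C8, C1, C6, with a double bond at each end of that run and a single bond in its middle. N4 bears one hydrogen, and C8 and C1 bear one hydrogen each. C6, at the other end of the run, bears a methyl group and an amino group. The two new bonds each span one atom of the backbone: C6-C8 forms across C1 and closes a three-membered ring of carbon atoms, while C1-N4 forms across C8 and closes a three-membered ring holding the nitrogen. The product is a bicyclic molecule in which these two rings share the atoms C8 and C1. In it C6 is a saturated carbon carrying the methyl group, the amino group, C8 and C1, and N4 is a ring nitrogen carrying one hydrogen between C8 and C1. C8 and C1 are ring-fusion carbons with one hydrogen each. Counted from the minimum at the reactant end of the path: electronic energies, gas phase, geometries from B3LYP-D3(BJ)/def2-SVP throughout. From M06-2X/def2-TZVP to ωB97M-V/def2-TZVP this step's barrier goes from 87.7 kcal/mol to 84.6 kcal/mol: by -3.1 kcal/mol. Eight of ten of the 91 steps of its class computed alike show a move between -2.8 kcal/mol and +0.5 kcal/mol, with a median of -1.3 kcal/mol: this step lies under the lower end of that span. Here the allowance outweighs the class's median move, -1.3 kcal/mol; for a next step computed alike expect the barrier at ωB97M-V/def2-TZVP within 1.8 kcal/mol of its barrier at M06-2X/def2-TZVP plus the class's median: of the steps counted, eight of ten or more bear that out. With nothing added this step's barriers at M06-2X/def2-TZVP and at ωB97M-V/def2-TZVP lie 3.1 kcal/mol apart; adding the median gives 86.4 kcal/mol and leaves 1.8 kcal/mol: within the allowance; that allowance is the span's longer side from the median: a step can lie beyond the end nearer the median and within the allowance. This step is itself among the 91 steps counted.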